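The two reactions as drawn are `c1ccc(/[CH:6]=[CH:9]\[CH:2]=[CH:4]/[CH:8]=[CH2:7])cc1>>c1ccc([C@@H:6]2[CH2:7][CH:8]=[CH:4][CH:2]=[CH:9]2)cc1` and `N#C/[CH:6]=[CH:9]\[CH:2]=[CH:4]/[CH:8]=[CH2:7]>>N#C[C@@H:6]1[CH2:7][CH:8]=[CH:4][CH:2]=[CH:9]1`. Read from left to right, both reactions drawn here are of one class: each is a 6 pi electrocyclic ring closure.

A single group separates the two structures: the phenyl member carries a phenyl ring on C6, where the cyano member carries a cyano group, and the rest of the chain is the same in both. Each molecule is an open-chain hexatriene whose six carbons run in the order C7, C8, C4, C2, C9, C6. C7 is a methylene end, and C6 is the opposite end, bearing one hydrogen and the group. C7-C8, C4-C2 and C9-C6 are drawn double; C8-C4 and C2-C9 are drawn single. The reaction joins the two ends of the chain: the new bond C7-C6 forms, and no bond breaks. In the same step C7-C8, C4-C2 and C9-C6 each drop to a single bond, while C8-C4 and C2-C9 each rise to a double bond. The changed group sits directly on C6, an atom that gains a bond, and its own bonds are drawn alike on both sides of the arrow. Each product is a cyclohexadiene, a six-membered carbon ring. In it C6 is a ring carbon, bonded to C9 and to C7, which is a methylene, and it keeps the phenyl ring in the one product and the cyano group in the other.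

For either member a barrier is the height above the reactant at its lowest located minimum; electronic energy and the level B3LYP-D3(BJ)/def2-SVP hold for every barrier here; no structure is optimised anew in the solvent model: the geometries are the gas-phase ones; two barriers that lie 1.0 kcal/mol or less apart count as too close to call. The barriers in the gas phase are 30.8 kcal/mol for the phenyl member and 32.6 kcal/mol for the cyano member; the phenyl member's is the lower by 1.8 kcal/mol. In a conductor-like polarizable continuum model of toluene one finds a barrier of 31.2 kcal/mol for the phenyl member and of 32.7 kcal/mol for the cyano member: the phenyl member has the lower one, by 1.5 kcal/mol. Set against the gas phase, the conductor-like model of toluene moves the phenyl member's barrier by +0.4 kcal/mol and the cyano member's by +0.1 kcal/mol; the gap, the cyano member's barrier less the phenyl member's, goes from +1.8 kcal/mol to +1.5 kcal/mol: a move of 0.3 kcal/mol. Over 108 counted pairs, made of 88 reactions of this class, by size, the median move is 0.1 kcal/mol for a barrier and 0.1 kcal/mol for a gap, and eight gaps of ten move by 0.3 kcal/mol or less; where the gap is called in the gas phase, in 74 pairs, the order holds in the conductor-like model of toluene in 70, turns in none and is too close to call in 4; this pair is one of those counted. With a further pair of the class in view, the gap in the conductor-like model of toluene is usually found within 0.3 kcal/mol of the gap in the gas phase; the barriers themselves move no further in this class: 0.1 kcal/mol in the median against 0.1 kcal/mol; what is counted is how the change of medium carries through a pair, not the error of the continuum model. Worked on this pair: a move of 0.3 kcal/mol, within the 0.3 kcal/mol that eight of ten keep; the phenyl member has the lower barrier in the gas phase and in the conductor-like model of toluene alike: the order holds.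

How often such an estimate holds was counted on some computed cases of the class; for further cases it may hold less often.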